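I start with what the drawing gives me. The methyl member is `C[C:6]([CH:7]=[CH2:8])=[CH2:5].CN(C)C(=O)C[CH:2]=[O:4]>>CN(C)C(=O)C[C@H:2]1[CH2:8][CH:7]=[C:6](C)[CH2:5][O:4]1`. The formyl member uses the diene `O=C[C:6]([CH:7]=[CH2:8])=[CH2:5]` with the same aldehyde `CN(C)C(=O)C[CH:2]=[O:4]`. I look for the one change. It is the group on C6, methyl in one member and formyl in the other. C6 forms no new bond. It stands next to C5, and C5 is a reacting atom. Two bonds form: C8-C2 and C5-O4. C2-O4 drops to a single bond. C7-C6 rises to a double bond. C8-C7 and C6-C5 drop to single bonds. I count the new ring: O4, C2, C8, C7, C6 and C5, six atoms. The group stays on C6, now a carbon of the ring double bond.

Next I take the forecaster's reasoning. The forecaster pictured positive charge spreading over C7, C6 and C5 at the transition state. It reasoned that the methyl group on C6 would stabilize that charge. It reasoned that the formyl group would destabilize that charge. The forecaster concluded that the methyl member would have the lower barrier. It also guessed a size for the gap between the two.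

Unless the sentence names something else, read every energy as electronic energy at ωB97M-V/def2-TZVP on geometries from B3LYP-D3(BJ)/def2-SVP in the gas phase and every barrier as measured from the separated molecules. The blind forecast that the methyl member would have the lower barrier does not hold: the barrier in electronic energy above the separated molecules at ωB97M-V/def2-TZVP//B3LYP-D3(BJ)/def2-SVP in the gas phase for the formyl member, 21.1 kcal/mol, is lower than that for the methyl member, 26.5 kcal/mol. On the size of the gap, the blind forecast of 4.0 kcal/mol for the gap by which the methyl member would lie below the other, both barriers taken in electronic energy above the separated molecules at ωB97M-V/def2-TZVP//B3LYP-D3(BJ)/def2-SVP in the gas phase, came out 9.4 kcal/mol too large. In this pair, the barrier in electronic energy above the separated molecules at ωB97M-V/def2-TZVP//B3LYP-D3(BJ)/def2-SVP in the gas phase of the formyl member lies 5.4 kcal/mol below that of the methyl member.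

Now I go to the two transition states. Both are endo, and in both the reacting atoms form a ring of six atoms. The bond orders are of Wiberg's kind, in the IAO basis, at B3LYP-D3(BJ)/def2-SVP. C5 is the reacting carbon next to C6. I ask about C5-O4. The share of its change in bond order that C5-O4 has made at the transition state of the formyl member, 41%, is larger than that at the transition state of the methyl member, 35%. Now C8-C2, at the other end of the diene, and the mean over both forming bonds. The two members are about the same in the mean share of their change in bond order that the two forming bonds have made and the share of its change in bond order that C8-C2 has made, all at the transition state. How evenly do the two bonds form? The synchronicity at the transition state of the formyl member, 0.97, is larger than that at the transition state of the methyl member, 0.84. Where on the path does the saddle point sit? The transition state is central in both members. Where does the step end? The reaction energy in electronic energy between the separate, relaxed molecules of the two sides at ωB97M-V/def2-TZVP//B3LYP-D3(BJ)/def2-SVP in the gas phase for the methyl member, -29.3 kcal/mol, is higher than that for the formyl member, -33.2 kcal/mol. I have one more pair of barriers to set down. The barrier in electronic energy above the separated molecules at B3LYP-D3(BJ)/def2-SVP in the gas phase for the formyl member, 15.9 kcal/mol, is lower than that for the methyl member, 20.4 kcal/mol.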